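In `c1ccc([C:2]#[N+:7][CH2-:1])cc1.Fc1cccc([C:9]#[CH:5])c1>>Fc1cccc([C:9]2=[CH:5][C:2](c3ccccc3)=[N:7][CH2:1]2)c1`, the bonds that have to be made are C2-C5 and C1-C9, and no bond has to be broken. As drawn, from left to right, this step is a 1,3-dipolar cycloaddition of a nitrile ylide to an alkyne.

What is the nitrile ylide? In `c1ccc([C:2]#[N+:7][CH2-:1])cc1` the reacting part is a chain of three atoms: C2, N7 and C1. C2 carries an unsubstituted phenyl ring and is joined to N7 by a triple bond. N7 bears the formal positive charge. C1 is a methylene end with two hydrogens; it bears the formal negative charge and is joined to N7 by a single bond.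

What is the alkyne? In `Fc1cccc([C:9]#[CH:5])c1` a triple bond joins C5 and C9. C5 is the terminal carbon and carries one hydrogen. C9 carries a phenyl ring with a fluorine in the meta position.

Which end meets which carbon? C2, the end with the phenyl ring, meets C5, the carbon with the hydrogen. C1, the methylene end, meets C9, the carbon with the fluorinated ring. C5-C9 drops to a double bond.

What is new in the product? `Fc1cccc([C:9]2=[CH:5][C:2](c3ccccc3)=[N:7][CH2:1]2)c1` holds a five-membered ring of C1, C2, C5, C9 and N7, in which a double bond now joins C2 and N7. The product carries no formal charge. On the ring, C2 bears the phenyl group, C9 the fluorinated ring, C5 its hydrogen and C1 its two hydrogens.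

Counted from the separated molecules: electronic energies, gas phase, geometries from B3LYP-D3(BJ)/def2-SVP throughout. This step's barrier reads 10.2 kcal/mol at B3LYP/def2-SVP and 3.8 kcal/mol at B3LYP-D3(BJ)/def2-SVP, a move by -6.4 kcal/mol. Among the 31 steps of its class computed alike the median move is -6.4 kcal/mol; between -11.5 kcal/mol and -5.6 kcal/mol lie eight of ten: this step lies inside that span. A next step of this class computed alike: its barrier at B3LYP/def2-SVP plus the class's median, give or take 5.1 kcal/mol, is what to expect at B3LYP-D3(BJ)/def2-SVP: it held in eight of ten or more of these steps. For this step the sum is 3.8 kcal/mol and the barrier at B3LYP-D3(BJ)/def2-SVP 3.8 kcal/mol: 0.0 kcal/mol apart, within the allowance; without the median added the miss is 6.4 kcal/mol; this step is one of the 31 steps counted.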